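`C(C/[CH:8]=[CH:3]/[CH:7]=[CH2:4])C[CH:9]=[CH2:5]`

Two bonds have to be made, C4-C5 and C8-C9. No bond is broken outright. The starting material is `C(C/[CH:8]=[CH:3]/[CH:7]=[CH2:4])C[CH:9]=[CH2:5]`, an open chain. It carries a diene unit running C8, C3, C7, C4, and a lone alkene, C9 and C5. A tether of three methylene groups joins C8 to C9.

The product is `C1C[C@@H:8]2[CH:3]=[CH:7][CH2:4][CH2:5][C@H:9]2C1`. Once C4-C5 forms and C8-C9 forms, the six labelled carbons make up a six-membered ring. The tether, with C8 and C9, makes up a five-membered ring that shares the new bond between those two atoms. The remaining changes are read off the drawing. C4-C7 drops to a single bond, C3-C8 drops to a single bond, and C5-C9 drops to a single bond. C7-C3 rises to a double bond. The calculation describes the shape of the transition state as trans.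

Several things are open. Where do the two pairs of carbon atoms stand at the start of the stretch in which the bonds change, and what is the energy there? Where on that stretch does the transition state lie? How high is the barrier? Do the two new bonds change together or one after the other?

Two conventions are needed. For the energies, the level is B3LYP-D3(BJ)/def2-SVP in the gas phase and the energies are given in electronic energy, unless something else is named; a barrier is counted from the minimum at the reactant end of the path. For the description of the bonds, the bond orders are of Wiberg's kind, in the IAO basis and the charges are IAO charges.

The place to begin is the reactant end of the stretch. The things to look at are the two gaps, one between the chain ends C4 and C5, the other between the tethered atoms C8 and C9. The computed path shows that at 3% of the stretch of the path in which the bonds change the electronic energy at B3LYP-D3(BJ)/def2-SVP in the gas phase is 9.6 kcal/mol above the minimum at the reactant end of the path, with C4-C5 at 2.74 Å (bond order 0.06), C8-C9 at 2.62 Å (0.06).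

Next comes the location of the saddle point. In the calculation, the transition state comes at 46% of the stretch of the path in which the bonds change.

What does the molecule look like just past that place? The same two gaps are the thing to watch, each with its bond order. The optimised path has it that at 50% of the stretch of the path in which the bonds change the electronic energy at B3LYP-D3(BJ)/def2-SVP in the gas phase is 20.0 kcal/mol above the minimum at the reactant end of the path, with C4-C5 at 2.21 Å (bond order 0.45), C8-C9 at 2.18 Å (0.41).

How high is the top of the path? The geometry's own level yields a 20.3 kcal/mol barrier in electronic energy above the minimum at the reactant end of the path at B3LYP-D3(BJ)/def2-SVP in the gas phase. A single-point energy on the same geometries yields a 24.6 kcal/mol barrier in electronic energy above the minimum at the reactant end of the path at ωB97M-V/def2-TZVP//B3LYP-D3(BJ)/def2-SVP in the gas phase.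

One question is left, the order of the two new bonds. Each has its own mark on the path. For one, C4-C5 reaches half of its change at 53% of the stretch of the path in which the bonds change. For the other, C8-C9 reaches half of its change at 56% of that stretch. As for the sequence, along the path C4-C5 and C8-C9 change together.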